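How far does the barrier of this step depend on the level of theory I pick?

Start with the groups around the reacting atoms in `O=C1CC[N+:2](=[CH2:6])[N-:5]1.COC(=O)C[C:1]#[CH:3]>>COC(=O)C[C:1]1=[CH:3][N:5]2C(=O)CC[N:2]2[CH2:6]1`. On the left stands a five-membered ring. N2 carries the formal positive charge and a methylene end, C6, joined to it by a double bond outside the ring. N5 is the ring neighbour of N2, carries the formal negative charge and is bonded to the ring carbonyl group. In the other molecule, C3 is the terminal carbon of the alkyne and bears a hydrogen, while C1 bears a methylene group that leads to the ester group. Two bonds form, C6-C1 and N5-C3. The product therefore has a new five-membered ring made of C1, C3, N5, N2 and C6, fused to the old one through N2 and N5. C6-N2 drops to a single bond, and C1-C3 is drawn triple on the left and double on the right. As drawn, from left to right, this step is a 1,3-dipolar cycloaddition of an azomethine imine to an alkyne.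

The saddle point and the minima on both sides were optimised at B3LYP-D3(BJ)/def2-SVP in the gas phase, and every other level here is a single point on those structures. Two questions are open. How high is the barrier at the level of the optimisation? And how far from that number do the other levels lie?

What follows is electronic energy at B3LYP-D3(BJ)/def2-SVP in the gas phase, with each barrier counted from the separated molecules, wherever nothing else is named. For the step from the two molecules to the fused product, the calculation finds a barrier that comes to 2.7 kcal/mol in electronic energy above the separated molecules at B3LYP-D3(BJ)/def2-SVP in the gas phase. The whole step carries a reaction energy that comes to -63.0 kcal/mol in electronic energy between the separate, relaxed molecules of the two sides at B3LYP-D3(BJ)/def2-SVP in the gas phase.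

Take B3LYP/def2-SVP next. What barrier comes out there? This single point yields a barrier that comes to 11.1 kcal/mol in electronic energy above the separated molecules at B3LYP/def2-SVP//B3LYP-D3(BJ)/def2-SVP in the gas phase. The step as a whole has a reaction energy that comes to -56.2 kcal/mol in electronic energy between the separate, relaxed molecules of the two sides at B3LYP/def2-SVP//B3LYP-D3(BJ)/def2-SVP in the gas phase. As a shift, in electronic energy in the gas phase, the change from B3LYP-D3(BJ)/def2-SVP to B3LYP/def2-SVP//B3LYP-D3(BJ)/def2-SVP raises the barrier, counted from the separated molecules, by 8.4 kcal/mol.

Now the basis set changes and the rest of the name stays, with B3LYP-D3(BJ)/def2-TZVP. Here the step shows a barrier that comes to 7.8 kcal/mol in electronic energy above the separated molecules at B3LYP-D3(BJ)/def2-TZVP//B3LYP-D3(BJ)/def2-SVP in the gas phase. Its two ends are set apart by a reaction energy that comes to -53.5 kcal/mol in electronic energy between the separate, relaxed molecules of the two sides at B3LYP-D3(BJ)/def2-TZVP//B3LYP-D3(BJ)/def2-SVP in the gas phase. In electronic energy in the gas phase, the change from B3LYP-D3(BJ)/def2-SVP to B3LYP-D3(BJ)/def2-TZVP//B3LYP-D3(BJ)/def2-SVP raises the barrier, counted from the separated molecules, by 5.1 kcal/mol.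

Another functional name comes on that basis set, PBE0-D3(BJ)/def2-TZVP. What does it make of the step? The saddle point stands at a barrier that comes to 5.5 kcal/mol in electronic energy above the separated molecules at PBE0-D3(BJ)/def2-TZVP//B3LYP-D3(BJ)/def2-SVP in the gas phase. For the two ends the calculation has a reaction energy that comes to -64.1 kcal/mol in electronic energy between the separate, relaxed molecules of the two sides at PBE0-D3(BJ)/def2-TZVP//B3LYP-D3(BJ)/def2-SVP in the gas phase. In electronic energy in the gas phase, the change from B3LYP-D3(BJ)/def2-SVP to PBE0-D3(BJ)/def2-TZVP//B3LYP-D3(BJ)/def2-SVP raises the barrier, counted from the separated molecules, by 2.8 kcal/mol.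

One functional name remains, with two basis sets, and ωB97X-D/def2-SVP comes up next. This single point yields a barrier that comes to 4.9 kcal/mol in electronic energy above the separated molecules at ωB97X-D/def2-SVP//B3LYP-D3(BJ)/def2-SVP in the gas phase. The step as a whole has a reaction energy that comes to -69.8 kcal/mol in electronic energy between the separate, relaxed molecules of the two sides at ωB97X-D/def2-SVP//B3LYP-D3(BJ)/def2-SVP in the gas phase. In electronic energy in the gas phase, the change from B3LYP-D3(BJ)/def2-SVP to ωB97X-D/def2-SVP//B3LYP-D3(BJ)/def2-SVP raises the barrier, counted from the separated molecules, by 2.2 kcal/mol.

One single point remains, with the other basis set. Here the step shows a barrier that comes to 7.9 kcal/mol in electronic energy above the separated molecules at ωB97X-D/6-311+G(d,p)//B3LYP-D3(BJ)/def2-SVP in the gas phase. Its two ends are set apart by a reaction energy that comes to -61.9 kcal/mol in electronic energy between the separate, relaxed molecules of the two sides at ωB97X-D/6-311+G(d,p)//B3LYP-D3(BJ)/def2-SVP in the gas phase. In electronic energy in the gas phase, the change from B3LYP-D3(BJ)/def2-SVP to ωB97X-D/6-311+G(d,p)//B3LYP-D3(BJ)/def2-SVP raises the barrier, counted from the separated molecules, by 5.2 kcal/mol.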